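Which bonds have to be made and broken in `C/[N:1]=[C:4](\C)[O:8][C:5](=O)c1cccc([N+](=O)[O-])c1>>C[N:1]([C:4](C)=[O:8])[C:5](=O)c1cccc([N+](=O)[O-])c1`, and how high is the barrier?

As drawn, from left to right, this step is a Mumm rearrangement.

The bond to make is N1-C5, and the bond to break is O8-C5. Beside those, C4-O8 rises to a double bond and C4-N1 drops to a single bond. Now let us read the reactant slowly, one reacting atom at a time. N1 carries a methyl group and is doubly bonded to C4. C4 carries a second methyl group and O8, and the drawing places the two methyl groups on the same side of the C4-N1 double bond. O8 links C4 to C5. C5 is a carbonyl carbon, and its other neighbour is a benzene ring with a nitro group in the meta position. Follow the chain from one end of the reacting atoms to the other: N1, C4, O8, C5. In the reactant, N1 and C5 stand three bonds apart, with C4 and O8 between them.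

The product is an imide. N1 now bears its methyl group, C4 and C5, each by a single bond, and C5 has N1 in the place of O8. C4 now bears O8 as a carbonyl oxygen.

B3LYP-D3(BJ)/def2-SVP, gas phase, for energies, geometries and harmonic frequencies alike; in this class one molecule passes through the saddle point, and both barriers count from the reactant at its lowest located minimum. Zero-point energy is what a molecule's vibrations keep at absolute zero; a barrier takes in its change from starting point to saddle point. This step has an electronic barrier of 19.9 kcal/mol; with zero-point energy it stands at 18.8 kcal/mol: a correction of -1.1 kcal/mol. Four in five of 155 counted steps of the class show a correction from -1.1 kcal/mol to -0.6 kcal/mol, median -0.8 kcal/mol; this step's correction lies at the lower end of that range. A margin of 0.3 kcal/mol around the electronic barrier less 0.8 kcal/mol took in at least four in five of these steps: keep it for a further step. For this step the median correction gives 19.1 kcal/mol, the computed barrier 18.8 kcal/mol: a gap of 0.3 kcal/mol, inside the margin.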